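The methoxy member: `CO/[CH:9]=[CH:3]\[CH:4]=[CH2:8].N#C[C:6]#[C:5]C#N>>CO[C@H:9]1[CH:3]=[CH:4][CH2:8][C:6](C#N)=[C:5]1C#N`. The acetoxy member: `CC(=O)O/[CH:9]=[CH:3]\[CH:4]=[CH2:8].N#C[C:6]#[C:5]C#N>>CC(=O)O[C@H:9]1[CH:3]=[CH:4][CH2:8][C:6](C#N)=[C:5]1C#N`. As drawn, from left to right, either reaction is a Diels-Alder reaction with an alkyne as the dienophile.

What stays the same in the methoxy member and the acetoxy member is the alkyne and the set of bonds that change. The alkyne has a triple bond, C6-C5, with one cyano group on C6 and one on C5. The diene in each member is an open chain of four carbons, C8, C4, C3 and C9, with double bonds at C8-C4 and C3-C9 joined through the single bond C4-C3; C8 is a methylene end. In both reactions two bonds form, C8-C6 and C9-C5, joining the ends of the diene to the alkyne carbons. As drawn, no bond breaks outright: C8-C4 drops to a single bond, C3-C9 drops to a single bond, C4-C3 rises to a double bond, and C6-C5 drops to a double bond. The one group changed is the group on C9, bound to that carbon through oxygen: a methoxy group in the methoxy member, an acetoxy group in the acetoxy member. It sits directly on a reacting atom, the carbon at which C9-C5 forms. Each product is a ring of six carbons, C9, C3, C4, C8, C6 and C5, with double bonds at C4-C3 and C6-C5. C9 bears the varied group, C8 is a methylene, and C5 and C6 keep their cyano groups.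

The numbers compared are barriers at B3LYP-D3(BJ)/def2-SVP in the gas phase; each structure is optimised at B3LYP-D3(BJ)/def2-SVP, and the harmonic frequencies are computed on it at the same level; a barrier means, for both members, the height above the separated molecules; which barrier is the lower is said only for gaps over 1.0 kcal/mol; the free energies are for 298.15 K, each molecule taken as an ideal gas at 1 atm; two freely moving molecules have become one body at the saddle point, which trades translation and rotation for vibration, and the free energy counts this trade where the electronic energy does not. The barriers in electronic energy are 9.2 kcal/mol for the methoxy member and 14.2 kcal/mol for the acetoxy member; between the two lies a gap of 5.0 kcal/mol, the methoxy member being the lower. In free energy the barrier is 22.5 kcal/mol for the methoxy member and 26.5 kcal/mol for the acetoxy member; between the two lies a gap of 4.0 kcal/mol, the methoxy member being the lower. Between electronic energy and free energy the two barriers move by +13.3 kcal/mol (the methoxy member) and +12.3 kcal/mol (the acetoxy member); the acetoxy member's barrier less the methoxy member's makes a gap of +5.0 kcal/mol before the change and of +4.0 kcal/mol after, a move of 1.0 kcal/mol. Taking the counted pairs of the class together, 67 pairs of 89 reactions, the sizes of the moves have these medians: 12.2 kcal/mol for a barrier, 0.3 kcal/mol for a gap; for eight of ten gaps the move is 0.7 kcal/mol or less; where the gap is called in electronic energy, in 44 pairs, the order holds in free energy in 41, turns in none and is too close to call in 3; this pair is among those counted. For a further pair of this class, carry the gap over from electronic energy to free energy unchanged and allow 0.7 kcal/mol, which covers eight cases of ten; against a gap's 0.3 kcal/mol, a barrier's own median move is 12.2 kcal/mol: twice as much or more; the 0.7 kcal/mol comes from the spread of the gaps' moves and says nothing of the error of the harmonic treatment. The gap of this pair moves by 1.0 kcal/mol, which lies beyond the 0.7 kcal/mol that covers eight cases of ten; the methoxy member has the lower barrier in electronic energy and in free energy alike: the order holds.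

How often such an estimate holds was counted on some computed cases of the class; for further cases it may hold less often.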